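The bonds to make and break are read off this drawing: `C[S@:6](=[O:1])[C@:3]1(C#N)CCC[CH2:7]1>>C[S:6][OH:1].N#C[C:3]1=[CH:7]CCC1`. As drawn, from left to right, this step is a sulfoxide syn elimination. H7-O1 forms, H7-C7 breaks and C3-S6 breaks, C7-C3 rises to a double bond, and S6-O1 drops to a single bond. The reactant is a sulfoxide built on a cyclopentane ring. S6 carries a methyl group and O1, its third bond runs to the ring at C3, and the drawing gives S6 a defined configuration. C3 bears no hydrogen: its four partners are S6, a cyano group, C7 and the other ring methylene beside it. C7 is a ring methylene with two hydrogens, and H7 is the one that passes to O1. In the reactant, O1 is bonded to S6 alone. One molecule gives two products. The first, `C[S:6][OH:1]`, is methanesulfenic acid, with O1 between S6 and H7. The second, `N#C[C:3]1=[CH:7]CCC1`, is a cyclopentene with the cyano group on C3, one end of the double bond, and with a single hydrogen on C7, the other end. All barriers rest on electronic energies from B3LYP-D3(BJ)/def2-SVP; every structure stays as optimised in the gas phase; a solvent model changes the energy alone; the zero of every barrier is the reactant at its lowest located minimum. The barrier of this step is 17.1 kcal/mol in the gas phase, 18.8 kcal/mol in a conductor-like polarizable continuum model of acetonitrile: the change of medium shifts the barrier by +1.7 kcal/mol. With 106 steps of this class counted, the shifts centre on a median of +2.0 kcal/mol, with eight of ten inside +0.8 kcal/mol to +3.0 kcal/mol; this step is one of the counted; it lies within that span. Where a further step of this class comes in, the class's rule gives that step's barrier in the conductor-like model of acetonitrile as the one in the gas phase plus 2.0 kcal/mol, in most cases within 1.2 kcal/mol, the farthest that the span runs from its median; the margin is as wide as the shift scatters in the class and says nothing of a model's accuracy; at 1.2 kcal/mol the margin is over half of the median's 2.0 kcal/mol: the rule says which way the barrier shifts rather than how far. For the step at hand, 17.1 kcal/mol plus 2.0 kcal/mol gives 19.1 kcal/mol, while the conductor-like model of acetonitrile gives 18.8 kcal/mol, and that leaves 0.3 kcal/mol, inside the margin; had nothing been added, 1.7 kcal/mol would lie between the two.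

How often such an estimate holds was counted on some computed cases of the class; for further cases it may hold less often.

This step's gas-phase barrier is better taken from ωB97M-V/def2-TZVP, which on the same geometries gives 31.5 kcal/mol.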